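The reactant `[CH:4]#[C:1][C@H:3]([O:9][CH:6]=[CH2:2])C(=O)OC(C)(C)C` carries three groups on the stereocentre C3: a tert-butyl ester, a terminal alkyne made of C1 and C4, and a vinyloxy group in which O9 is bonded to C6 and C6 is doubly bonded to the methylene end C2. With labels the step is `CC(C)(C)OC(=O)[C@H:3]([C:1]#[CH:4])[O:9][CH:6]=[CH2:2]>>CC(C)(C)OC(=O)[CH:3]=[C:1]=[CH:4][CH2:2][CH:6]=[O:9]`. Reading from one side to the other, C2-C4 forms between the methylene end and the alkyne terminus, while O9-C3 breaks at the stereocentre. The remaining changes run through the atoms between them. C6-O9 rises to a double bond and becomes the aldehyde carbonyl, and C2-C6 drops to a single bond. C3-C1 rises to a double bond, and C1-C4 goes from triple to double as drawn, which leaves C1 as the central carbon of an allene in `CC(C)(C)OC(=O)[CH:3]=[C:1]=[CH:4][CH2:2][CH:6]=[O:9]`. The ester group stays attached to C3 throughout and takes no part in the bond changes. At the saddle point the reacting atoms form a ring of six atoms, with the ester carbonyl s-cis to the forming C3-C1 double bond. That saddle point and the minima on both sides of it were optimised at B3LYP-D3(BJ)/def2-SVP; each other level enters as a single point on those structures.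

How high is the barrier at the geometry's own level, and what do the other levels give for the same step? A convention is needed before any energy: what follows is electronic energy at B3LYP-D3(BJ)/def2-SVP in the gas phase wherever nothing else is named, with each barrier counted from the reactant at its lowest located minimum. Across the five levels, the barrier in electronic energy above the reactant at its lowest located minimum in the gas phase, always with the saddle point and the minima on both sides as optimised at B3LYP-D3(BJ)/def2-SVP, comes to 25.4 kcal/mol at B3LYP-D3(BJ)/def2-SVP, 23.3 kcal/mol at B3LYP-D3(BJ)/6-31G(d), 31.2 kcal/mol at M06-2X/6-31G(d), 31.2 kcal/mol at ωB97M-V/def2-TZVP and 32.2 kcal/mol at ωB97X-D/def2-SVP.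

What does the step release? At the geometry's own level the allenyl aldehyde comes with a -28.8 kcal/mol reaction energy in electronic energy between the separate, relaxed molecules of the two sides at B3LYP-D3(BJ)/def2-SVP in the gas phase. With the second basis set the calculation gives a -30.8 kcal/mol reaction energy in electronic energy between the separate, relaxed molecules of the two sides at B3LYP-D3(BJ)/6-31G(d)//B3LYP-D3(BJ)/def2-SVP in the gas phase. The next level yields a -25.3 kcal/mol reaction energy in electronic energy between the separate, relaxed molecules of the two sides at M06-2X/6-31G(d)//B3LYP-D3(BJ)/def2-SVP in the gas phase. Then comes a -25.8 kcal/mol reaction energy in electronic energy between the separate, relaxed molecules of the two sides at ωB97M-V/def2-TZVP//B3LYP-D3(BJ)/def2-SVP in the gas phase. The remaining level has a -28.8 kcal/mol reaction energy in electronic energy between the separate, relaxed molecules of the two sides at ωB97X-D/def2-SVP//B3LYP-D3(BJ)/def2-SVP in the gas phase.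

How does each barrier stand against that of the geometry's own level? Taking the levels in the same order, going from B3LYP-D3(BJ)/def2-SVP to B3LYP-D3(BJ)/6-31G(d)//B3LYP-D3(BJ)/def2-SVP, in electronic energy in the gas phase, lowers the barrier, counted from the reactant at its lowest located minimum, by 2.2 kcal/mol. Going from B3LYP-D3(BJ)/def2-SVP to M06-2X/6-31G(d)//B3LYP-D3(BJ)/def2-SVP, in electronic energy in the gas phase, raises the barrier, counted from the reactant at its lowest located minimum, by 5.8 kcal/mol. Going from B3LYP-D3(BJ)/def2-SVP to ωB97M-V/def2-TZVP//B3LYP-D3(BJ)/def2-SVP, in electronic energy in the gas phase, raises the barrier, counted from the reactant at its lowest located minimum, by 5.8 kcal/mol. Going from B3LYP-D3(BJ)/def2-SVP to ωB97X-D/def2-SVP//B3LYP-D3(BJ)/def2-SVP, in electronic energy in the gas phase, raises the barrier, counted from the reactant at its lowest located minimum, by 6.8 kcal/mol.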